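A: In `COc1ccc([C:2]2=[CH:4][C@@H:9]3O[C@H:6]2[CH:1]=[CH:3]3)cc1>>COc1ccc(-[c:2]2[cH:4][cH:9]o[cH:6]2)cc1.[CH:3]#[CH:1]`, C9-C3 and C6-C1 have to break. No atom takes a new partner.

B: Then what happens to the rest of the skeleton?

A: The reactant has a six-membered carbon ring through C2, C4, C9, C3, C1 and C6, with an oxygen bridge between C9 and C6 and the methoxyphenyl group on C2. In the drawing, C4-C2 drops to a single bond, while C9-C4 and C2-C6 each rise to a double bond. C1-C3 is drawn triple on the right. The newly aromatic five-membered ring holds C2, C4, C9, C6 and the oxygen.

B: So what is the step called?

A: The step drawn here, read from left to right, is a retro-Diels-Alder loss of an alkyne from a 7-oxanorbornadiene to a furan.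

B: Where were the structures located?

A: The saddle point and the minima on both sides were optimised at B3LYP-D3(BJ)/def2-SVP for the gas phase. Every other level here is a single point on those geometries.

B: Two questions, then. How high is the barrier at that level, and what does each of the other levels give for the same saddle point?

A: Unless something else is named, an energy here is an electronic energy at B3LYP-D3(BJ)/def2-SVP in the gas phase, and a barrier is counted from the reactant at its lowest located minimum. The step has a barrier of 37.4 kcal/mol in electronic energy above the reactant at its lowest located minimum at B3LYP-D3(BJ)/def2-SVP in the gas phase. Its two sides are separated by a 15.7 kcal/mol reaction energy in electronic energy between the separate, relaxed molecules of the two sides at B3LYP-D3(BJ)/def2-SVP in the gas phase.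

B: What does B3LYP/6-31G(d) give?

A: This single point has a barrier of 39.6 kcal/mol in electronic energy above the reactant at its lowest located minimum at B3LYP/6-31G(d)//B3LYP-D3(BJ)/def2-SVP in the gas phase. In electronic energy in the gas phase, the change from B3LYP-D3(BJ)/def2-SVP to B3LYP/6-31G(d)//B3LYP-D3(BJ)/def2-SVP raises the barrier, counted from the reactant at its lowest located minimum, by 2.3 kcal/mol. For the two sides it has a 13.4 kcal/mol reaction energy in electronic energy between the separate, relaxed molecules of the two sides at B3LYP/6-31G(d)//B3LYP-D3(BJ)/def2-SVP in the gas phase.

B: And B3LYP-D3(BJ)/6-31G(d)?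

A: Here the step has a barrier of 39.4 kcal/mol in electronic energy above the reactant at its lowest located minimum at B3LYP-D3(BJ)/6-31G(d)//B3LYP-D3(BJ)/def2-SVP in the gas phase. In electronic energy in the gas phase, the change from B3LYP-D3(BJ)/def2-SVP to B3LYP-D3(BJ)/6-31G(d)//B3LYP-D3(BJ)/def2-SVP raises the barrier, counted from the reactant at its lowest located minimum, by 2.0 kcal/mol. The two sides stand apart by a 19.0 kcal/mol reaction energy in electronic energy between the separate, relaxed molecules of the two sides at B3LYP-D3(BJ)/6-31G(d)//B3LYP-D3(BJ)/def2-SVP in the gas phase.

B: What are the values at M06-2X/6-31G(d)?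

A: The saddle point carries a barrier of 41.5 kcal/mol in electronic energy above the reactant at its lowest located minimum at M06-2X/6-31G(d)//B3LYP-D3(BJ)/def2-SVP in the gas phase. In electronic energy in the gas phase, the change from B3LYP-D3(BJ)/def2-SVP to M06-2X/6-31G(d)//B3LYP-D3(BJ)/def2-SVP raises the barrier, counted from the reactant at its lowest located minimum, by 4.2 kcal/mol. Its entry for the two sides is an 18.9 kcal/mol reaction energy in electronic energy between the separate, relaxed molecules of the two sides at M06-2X/6-31G(d)//B3LYP-D3(BJ)/def2-SVP in the gas phase.

B: That leaves the two triple-zeta entries. What does PBE0-D3(BJ)/def2-TZVP give?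

A: The same structures yield a barrier of 41.9 kcal/mol in electronic energy above the reactant at its lowest located minimum at PBE0-D3(BJ)/def2-TZVP//B3LYP-D3(BJ)/def2-SVP in the gas phase. In electronic energy in the gas phase, the change from B3LYP-D3(BJ)/def2-SVP to PBE0-D3(BJ)/def2-TZVP//B3LYP-D3(BJ)/def2-SVP raises the barrier, counted from the reactant at its lowest located minimum, by 4.5 kcal/mol. The two sides show a 21.8 kcal/mol reaction energy in electronic energy between the separate, relaxed molecules of the two sides at PBE0-D3(BJ)/def2-TZVP//B3LYP-D3(BJ)/def2-SVP in the gas phase.

B: And the last one, ωB97M-V/def2-TZVP?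

A: The last single point has a barrier of 42.0 kcal/mol in electronic energy above the reactant at its lowest located minimum at ωB97M-V/def2-TZVP//B3LYP-D3(BJ)/def2-SVP in the gas phase. For the two sides it gives a 16.7 kcal/mol reaction energy in electronic energy between the separate, relaxed molecules of the two sides at ωB97M-V/def2-TZVP//B3LYP-D3(BJ)/def2-SVP in the gas phase. In electronic energy in the gas phase, the change from B3LYP-D3(BJ)/def2-SVP to ωB97M-V/def2-TZVP//B3LYP-D3(BJ)/def2-SVP raises the barrier, counted from the reactant at its lowest located minimum, by 4.7 kcal/mol.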